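`[CH:3]#[N+:6][CH2-:9].Fc1c(F)c(F)c([C:2]#[CH:4])c(F)c1F`

The one change sits on C2: `C#Cc1c(F)c(F)c(F)c(F)c1F` carries pentafluorophenyl there, and `C#Cc1ccc(C(=O)OC)cc1` carries 4-(methoxycarbonyl)phenyl. Everything else stays. Both alkynes meet the same partner, `C#[N+][CH2-]`. I write out the pentafluorophenyl case as drawn: `[CH:3]#[N+:6][CH2-:9].Fc1c(F)c(F)c([C:2]#[CH:4])c(F)c1F>>Fc1c(F)c(F)c([C:2]2=[CH:4][CH2:9][N:6]=[CH:3]2)c(F)c1F`.

I read the atoms. The partner has C3 at one end and C9 at the other, with N6 between them. N6 bears the formal plus charge and C9 the formal minus charge. The alkyne has C2, which holds the aryl group, and C4, which holds a hydrogen. Two bonds form: C3-C2 and C9-C4. The product, `Fc1c(F)c(F)c([C:2]2=[CH:4][CH2:9][N:6]=[CH:3]2)c(F)c1F`, carries a five-membered ring. C2-C4 is triple in the alkyne and double in the product, and C3-N6 also goes from triple to double.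

Now I place the change. C2 gains a bond, and the group sits directly on C2. C4 stands next to it. That gives me three questions. How high is the barrier in each member? How long is each new bond at the saddle point? What charge sits on the reacting carbons?

I fix the energy convention now: the level is ωB97M-V/def2-TZVP//B3LYP-D3(BJ)/def2-SVP in the gas phase and the energies are given in electronic energy, unless something else is named; a barrier is counted from the separated molecules. The barrier comes next. From the pentafluorophenyl member to the 4-(methoxycarbonyl)phenyl member the barrier in electronic energy above the separated molecules at ωB97M-V/def2-TZVP//B3LYP-D3(BJ)/def2-SVP in the gas phase goes up by 1.8 kcal/mol, from 6.7 kcal/mol to 8.5 kcal/mol.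

On to the two transition states. I also need one convention for the charges: the bond orders are of Wiberg's kind, in the IAO basis and the charges are IAO charges, at B3LYP-D3(BJ)/def2-SVP. I start with C3-C2, the new bond on the carbon that holds the group. The optimised structures have C3-C2 measuring 2.52 Å at the transition state of the pentafluorophenyl member and C3-C2 measuring 2.55 Å at the transition state of the 4-(methoxycarbonyl)phenyl member. Then I take the other new bond, C9-C4, at the hydrogen-bearing end of the alkyne. Here I find C9-C4 measuring 2.40 Å at the transition state of the pentafluorophenyl member and C9-C4 measuring 2.37 Å at the transition state of the 4-(methoxycarbonyl)phenyl member.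

Which bond is the longer within each member? C3-C2 at the transition state of the pentafluorophenyl member, 2.52 Å, is longer than C9-C4, 2.40 Å. C3-C2 at the transition state of the 4-(methoxycarbonyl)phenyl member, 2.55 Å, is longer than C9-C4, 2.37 Å. Where on the path do these saddle points sit? The transition state is early in both members.

Now the charges, starting with the atom next to the group. The charge on C4 at the transition state of the pentafluorophenyl member, -0.21 e, is more positive than that at the transition state of the 4-(methoxycarbonyl)phenyl member, -0.24 e. For the three remaining carbons, the two members are about the same in the charge on C3, the charge on C9 and the charge on C2, all at the transition state.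

I move to the end of the step, where the ring is closed. The reaction energy in electronic energy between the separate, relaxed molecules of the two sides at ωB97M-V/def2-TZVP//B3LYP-D3(BJ)/def2-SVP in the gas phase for the 4-(methoxycarbonyl)phenyl member, -95.1 kcal/mol, is higher than that for the pentafluorophenyl member, -96.6 kcal/mol.

One last look at the barriers. The barrier in electronic energy above the separated molecules at B3LYP-D3(BJ)/def2-SVP in the gas phase for the 4-(methoxycarbonyl)phenyl member, 6.0 kcal/mol, is higher than that for the pentafluorophenyl member, 4.2 kcal/mol.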